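A forecaster had the structures and the bonds that change, and it had seen none of the calculation's numbers. It saw the reaction `n1[c:9](c2n(cnc2nc1N)Cc1ccccc1CCl)[Cl:6].c1c[n-:4]cc1>>c1ccc[n:4]1-[c:9]1c2n(Cc3ccccc3CCl)cnc2nc(n1)N.[Cl-:6]`. Two bonds change: C9-N4 forms and C9-Cl6 breaks. What happens here is an attack by an anion at an aromatic carbon that bears a halogen.

What has to be known about this step? What is the barrier, and how long are the two bonds at the transition state? The forecaster reasoned that the ring nitrogens and the fused imidazole ring would activate C9 to a reasonable degree. It expected the amino group to blunt that activation. The forecaster judged pyrrolide a poor nucleophile for an anion, because its charge would be spread over its ring. The forecaster concluded that addition would gain little and that chloride would leave readily. The forecaster pictured a transition state close to a would-be adduct at C9. There C9-N4 should be developed but longer than a normal single bond, and C9-Cl6 should be noticeably stretched. The forecaster argued that contacts between the two partners would have to be partly given up, which would add to the barrier. The barrier should reflect the weak nucleophile and the deactivated ring.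

What stands behind the numbers that answer this? Both energies and geometries come from the neural network potential OrbMol v2. For the energies, the zero is the two partners' complex, in gas-phase electronic energy, except where stated.

How high, then, is the barrier? For this step the computation gives a 3.1 kcal/mol barrier. The blind forecast of 14.0 kcal/mol for the barrier came out 10.9 kcal/mol too high. The overall energy change is a separate question, and here this step has a -42.7 kcal/mol reaction energy between the path's two minima, where the products remain together as one complex. The barrier belongs to a single initial conformer.

Now the transition state itself. GFN2-xTB yielded the Wiberg bond orders and the charges. Which way does charge go between the two reactants? The pyrrolide has given up charge at the transition state, and the substrate has taken up charge at the saddle point.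

What has to be known about the new bond is its length on each side of the saddle point. The calculation supplies a C9-N4 distance of 1.42 Å in the path's last minimum. Against that stands a C9-N4 distance of 2.15 Å in the transition state. The forecast of 1.85 Å for C9-N4 proved 0.30 Å too short. The same picture carries C9-N4 with a bond order of 0.29.

The bond that breaks comes next. The optimised structure has C9-Cl6 with a bond order of 0.89. Two lengths frame it: a C9-Cl6 distance of 1.74 Å at the path's reactant end and a C9-Cl6 distance of 1.78 Å at the transition state. The forecast of 2.00 Å for C9-Cl6 turned out 0.22 Å too long. The potential imitates ωB97M-V/def2-TZVPD. One shift fitted to DFT on like steps lowered the energy of the saddle point by three tenths of a kcal/mol.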